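`[H]/N=C(N)/[C:4](C)=[C:5](\[NH2:7])[CH2:6]C`

Question: how does the ethyl carbon C6 travel from C5 to C4 in `[H]/N=C(N)/C(C)=C(\N)CC`, where on the path does the transition state lie, and how high is the barrier?

Start with what the drawn structures show. In the labelled reactant `[H]/N=C(N)/[C:4](C)=[C:5](\[NH2:7])[CH2:6]C`, C4 and C5 are joined by a double bond. C4 carries a methyl group and an amidine group. C5 carries the amino nitrogen N7 and the methylene carbon C6 of an ethyl group. In the product `[H]/N=C(\N)[C:4](C)([C-:5]=[NH2+:7])[CH2:6]C`, C6 sits on C4. C4 is then bonded to four carbon atoms: the methyl carbon, C6, the amidine carbon and C5. C5 keeps two neighbours, C4 and N7, and is drawn with a negative formal charge beside a positive one on N7. Two sigma bonds are therefore at stake: C6-C4 forms and C6-C5 breaks. In the drawing, C5-C4 drops to a single bond and C5-N7 rises to a double bond. At the transition state C4, C5 and C6 make up a three-membered ring, and N7 stands outside it.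

From these structures the forecaster reasoned that an alkyl group moving this way turns an ordinary alkene into an amino-substituted carbene. It reasoned that this is the reverse of the easy direction, so the step should be strongly endothermic. The transition state was therefore expected to be late. The forecaster pictured C6 in a bridged arrangement with contact to both termini, so neither bond was expected to change ahead of the other. A single stage through one transition state was expected. The barrier was guessed as the reaction energy plus the reverse barrier of a carbene alkyl shift.

Now follow the path from the reactant end. Two conventions are needed: by bond order is meant the Wiberg bond order in the IAO basis, and the level is B3LYP-D3(BJ)/def2-SVP in the gas phase and the energies are given in electronic energy, unless something else is named; a barrier is counted from the minimum at the reactant end of the path. Look at C6 and its two distances to the ring partners on the way up: at 27% of the stretch of the path in which the bonds change the electronic energy at B3LYP-D3(BJ)/def2-SVP in the gas phase is 78.1 kcal/mol above the minimum at the reactant end of the path, with C6-C4 at 2.14 Å (bond order 0.21), C6-C5 at 1.78 Å (0.75). The next thing to locate is the top of the path: the transition state comes at 46% of the stretch of the path in which the bonds change. On its position, the blind forecast that the transition state would be late does not hold: judged by how far the bond changes have come, the transition state is central. The same two distances are worth reading again on the product side: at 77% of the stretch of the path in which the bonds change the electronic energy at B3LYP-D3(BJ)/def2-SVP in the gas phase is 71.4 kcal/mol above the minimum at the reactant end of the path, with C6-C4 at 1.81 Å (bond order 0.78), C6-C5 at 2.12 Å (0.15).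

How are the two changes timed? C6-C5 is half changed at 44% of the stretch of the path in which the bonds change, and C6-C4 is half changed at 48% of that stretch. The blind forecast that the two bonds would change together along the path is left without a verdict here. As to the number of stages, the forecast that the path would run in one stage holds: the path has a single stage.

How high is the top? The calculation finds an 84.6 kcal/mol barrier in electronic energy above the minimum at the reactant end of the path at B3LYP-D3(BJ)/def2-SVP in the gas phase. On the same geometries the second level yields an 82.9 kcal/mol barrier in electronic energy above the minimum at the reactant end of the path at ωB97M-V/def2-TZVP//B3LYP-D3(BJ)/def2-SVP in the gas phase. For the height, the blind forecast of 60.0 kcal/mol for the barrier in electronic energy above the minimum at the reactant end of the path at B3LYP-D3(BJ)/def2-SVP in the gas phase was 24.6 kcal/mol too low.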